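In `O=c1o[cH:5][cH:1][cH:8][cH:9]1.CN(C)C(=O)[CH:7]=[CH2:3]>>CN(C)C(=O)[C@H:7]1[C@H:5]2OC(=O)[C@H:9]([CH:8]=[CH:1]2)[CH2:3]1`, the bonds to be made are C9-C3 and C5-C7, and no bond is broken outright. The step drawn here, read from left to right, is a Diels-Alder reaction of a 2-pyrone with an alkene. The pyrone `O=c1[cH:9][cH:8][cH:1][cH:5]o1` is a six-membered ring of five carbons and one oxygen, with a carbonyl group at the carbon between the ring oxygen and C9. Its diene carbons run C5, C1, C8, C9, with double bonds drawn at C1-C5 and C9-C8; C5 carries the ring oxygen, C9 carries the carbonyl carbon, and each of the four bears one hydrogen. The alkene `[CH2:3]=[CH:7]C(=O)N(C)C` has a methylene end at C3, and C7 bears one hydrogen and the dimethylamide group. C3-C7, C1-C5 and C9-C8 each drop to a single bond, and C8-C1 rises to a double bond. The product `CN(C)C(=O)[C@@H:7]1[CH2:3][C@H:9]2[CH:8]=[CH:1][C@@H:5]1OC2=O` holds a new six-membered carbon ring, spanned between C5 and C9 by the oxygen and the carbonyl carbon of the lactone. In it, C5 bears oxygen, C1, C7 and hydrogen; C9 bears the carbonyl carbon, C8, C3 and hydrogen; C7 bears the dimethylamide group, C5, C3 and hydrogen; C3 is a methylene group between C7 and C9. The two barriers told here count from the separated molecules; in this class two molecules meet at the saddle point; all at B3LYP-D3(BJ)/def2-SVP in the gas phase, the geometries and harmonic frequencies too. Vibrations keep half a quantum each even at absolute zero: the zero-point energy; its change on the way to the saddle point goes into the barrier. This step's barrier goes from 14.3 kcal/mol in electronic energy to 15.9 kcal/mol with zero-point energy: by +1.6 kcal/mol. The class is counted over 180 steps: their median correction is +1.5 kcal/mol, and four in five of them fall between +1.3 kcal/mol and +1.7 kcal/mol; the step told here lies inside that range. A margin of 0.2 kcal/mol around the electronic barrier plus 1.5 kcal/mol took in at least four in five of these steps: keep it for a further step. Here: 15.8 kcal/mol by the sum, 15.9 kcal/mol by the calculation: 0.1 kcal/mol apart, inside the margin.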